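`C[C@@H](O)C[CH2:3][OH:4]`

Four atoms make up the ring in which everything happens here: C3, its hydrogen H3, the oxygen O4 and the hydroxyl hydrogen H4. They sit at the primary alcohol end of `C[C@@H](O)CCO`, written with labels as `C[C@@H](O)C[CH2:3][OH:4]`. The secondary alcohol and the methyl group at the other end of the chain appear unchanged in the product `C[C@@H](O)CC=O`, and the second product is `[H][H]`.

What has to happen can be read off the drawings. C3-H3 breaks. O4-H4 breaks. H3-H4 forms, and that new bond joins the two hydrogens that leave. C3-O4 rises to a double bond, which turns the alcohol carbon into an aldehyde carbon. The reacting atoms form a ring of four atoms at the transition state.

A sceptic accepts none of that as a mechanism yet. Which questions are still open? Where on the path does the transition state lie? How far has each bond come when the molecule gets there? Do the changes run in one stage or in several? And how high is the barrier?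

Two conventions must be fixed, or the numbers mean nothing. On the bonds, bond orders are Wiberg bond orders in the IAO basis. On the energies, barriers are counted from the minimum at the reactant end of the path; unless something else is named they are given in electronic energy, in the gas phase, at B3LYP-D3(BJ)/def2-SVP.

Now to the reactant end of the path. What needs to be known there is how far apart the two hydrogens stand and what the two bonds to them look like. In the calculation, 2% into the stretch of the path in which the bonds change, the electronic energy at B3LYP-D3(BJ)/def2-SVP in the gas phase stands at 35.5 kcal/mol above the minimum at the reactant end of the path; H3-H4 is 1.46 Å long (bond order 0.01), C3-H3 is 1.21 Å long (0.90), O4-H4 is 1.00 Å long (0.77).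

The next thing to know is where the top of the path lies. The computed path says that the transition state comes at 43% of the stretch of the path in which the bonds change. Is that a position near one end or in the middle of the bond changes? Here judged by how far the bond changes have come, the transition state is central.

A position alone says nothing about the state of the separate bonds at that place. How does the carbon-hydrogen bond compare with the new bond between the hydrogens? The bond orders show that C3-H3 is further along than H3-H4 at the transition state. And the oxygen-hydrogen bond against the same new bond? The answer is that at the transition state, O4-H4 is further along than H3-H4.

Does this mean that the path falls into separate parts? The calculation finds that along the path the bonds change in one stage.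

Where does each bond pass the midpoint of its own change? For the hydroxyl hydrogen, O4-H4 reaches half of its change at 29% of the stretch of the path in which the bonds change. For the hydrogen on carbon, C3-H3 reaches half of its change at 38% of that stretch. For the hydrogen molecule in the making, H3-H4 reaches half of its change at 57% of that stretch.

Now the height of the barrier. The path's own top corresponds to an 85.4 kcal/mol barrier in electronic energy above the minimum at the reactant end of the path at B3LYP-D3(BJ)/def2-SVP in the gas phase. One model is one opinion, and a second energy on the same geometry comes out as an 87.7 kcal/mol barrier in electronic energy above the minimum at the reactant end of the path at ωB97M-V/def2-TZVP//B3LYP-D3(BJ)/def2-SVP in the gas phase.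

What remains is the product end. The things to look at there are the distance between the two hydrogens and their distances from C3 and O4. Near the end of the stretch, 94% into the stretch of the path in which the bonds change, the electronic energy at B3LYP-D3(BJ)/def2-SVP in the gas phase stands at 46.0 kcal/mol above the minimum at the reactant end of the path; H3-H4 is 0.77 Å long (bond order 0.85), C3-H3 is 1.91 Å long (0.03), O4-H4 is 1.91 Å long (0.00).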